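Start with the molecule as drawn, `CO[C:9](=[O:1])[C:5](C)(C)[NH2:3]`. C9 is the carbonyl carbon of a methyl ester: it carries the methoxy group, the double bond to O1 and a single bond to C5. C5 is a quaternary carbon with two methyl groups and the amino nitrogen N3. The amine and the carbonyl oxygen thus sit on neighbouring carbons.

The product is `CO[C:9]1([NH2:3])[O:1][C:5]1(C)C`. Here the amino group stands on C9 and O1 bridges C9 and C5, which gives a three-membered ring of C9, O1 and C5. The methoxy group stays on C9 and the two methyl groups stay on C5. Reading the two drawings against each other, the changes are these. C5-N3 breaks. C9-N3 forms. C5-O1 forms. C9-O1 drops to a single bond. In short, nitrogen moves across the bond between C9 and C5, and oxygen ends up bridging that bond. At the saddle point the reacting atoms C9, O1, C5 and N3 form a ring of four atoms.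

A chemist planning with this molecule asks how high the climb is, and how the product stands in energy against the starting ester. A further question goes with any such value: how does it read when the same structures are evaluated at another level?

One convention comes before any energy: barriers are counted from the minimum at the reactant end of the path; unless something else is named they are given in electronic energy, in the gas phase, at B3LYP-D3(BJ)/def2-SVP. For the climb at the level that produced the structures, the calculation finds a barrier of 73.5 kcal/mol in electronic energy above the minimum at the reactant end of the path at B3LYP-D3(BJ)/def2-SVP in the gas phase. For the overall change it returns a reaction energy of 30.7 kcal/mol in electronic energy between the minima at the two ends of the path at B3LYP-D3(BJ)/def2-SVP in the gas phase.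

Now the other levels, each as a single point on the saddle point and the two minima already optimised. What comes out when the dispersion term is left off? The climb is then a barrier of 73.3 kcal/mol in electronic energy above the minimum at the reactant end of the path at B3LYP/def2-SVP//B3LYP-D3(BJ)/def2-SVP in the gas phase. Set against the starting level, in electronic energy in the gas phase, the change from B3LYP-D3(BJ)/def2-SVP to B3LYP/def2-SVP//B3LYP-D3(BJ)/def2-SVP moves the barrier, counted from the minimum at the reactant end of the path, by 0.2 kcal/mol, which counts as about the same. The product end of the path comes with a reaction energy of 29.9 kcal/mol in electronic energy between the minima at the two ends of the path at B3LYP/def2-SVP//B3LYP-D3(BJ)/def2-SVP in the gas phase.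

What does the remaining level say? Its result for the same step is a barrier of 77.2 kcal/mol in electronic energy above the minimum at the reactant end of the path at M06-2X/def2-TZVP//B3LYP-D3(BJ)/def2-SVP in the gas phase. The overall change here is a reaction energy of 28.0 kcal/mol in electronic energy between the minima at the two ends of the path at M06-2X/def2-TZVP//B3LYP-D3(BJ)/def2-SVP in the gas phase. As for the shift, in electronic energy in the gas phase, the change from B3LYP-D3(BJ)/def2-SVP to M06-2X/def2-TZVP//B3LYP-D3(BJ)/def2-SVP raises the barrier, counted from the minimum at the reactant end of the path, by 3.7 kcal/mol.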